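`[CH2:6]=[O+:1][O-:9].c1coc([CH:2]=[CH2:3])c1>>c1coc([C@H:2]2[O:9][O:1][CH2:6][CH2:3]2)c1`

`[CH2:6]=[O+:1][O-:9].C1CC1[CH:2]=[CH2:3]>>C1CC1[C@H:2]1[O:9][O:1][CH2:6][CH2:3]1`

The pair shown is made of two reactions of a single class: each time, from left to right as drawn, a 1,3-dipolar cycloaddition of a carbonyl oxide to an alkene.

One group separates the two reactions: on C2 the 2-furyl member carries a 2-furyl ring and the cyclopropyl member a cyclopropyl ring. In each member the left-hand side holds two separate molecules. One of them is the carbonyl oxide, with its methylene carbon C6 double-bonded to O1 and with O1 single-bonded to the terminal oxygen O9; O1 carries a positive formal charge and O9 a negative one. The other is the alkene, with a double bond between C2, which bears the group, and the methylene end C3. The right-hand side of each member is one molecule with a five-membered ring, made up of C2, O9, O1, C6 and C3 in that order. Two bonds are new on that side: C6-C3 and O9-C2. C6-O1 drops to a single bond, C3-C2 drops to a single bond, and the formal charges on O1 and O9 are gone. On both sides the changed group is attached directly to an atom whose bonds change: to the alkene carbon C2 on the left, to the ring carbon C2 on the right. In the 2-furyl member C2 is bonded to the ring carbon next to the ring oxygen; in the cyclopropyl member, to one of the three ring carbons.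

What is compared throughout is the electronic reaction energy at B3LYP-D3(BJ)/def2-SVP; one definition serves both members: right-hand side less left-hand side, taken between the separate, relaxed molecules of the two sides; two reaction energies within 1.0 kcal/mol of each other are too close to call; otherwise the more negative one is named as the lower; structures are not part of the comparison: reactants and products are the gas-phase ones in both media.

The 2-furyl member has a reaction energy of -62.8 kcal/mol in the gas phase, the cyclopropyl member one of -69.2 kcal/mol, so that the cyclopropyl member lies 6.4 kcal/mol lower.

Taken in a conductor-like polarizable continuum model of acetonitrile, the reaction energy is -58.6 kcal/mol in the 2-furyl member's case and -64.1 kcal/mol in the cyclopropyl member's; the difference comes to 5.5 kcal/mol, and the lower value belongs to the cyclopropyl member.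

The cyclopropyl member's reaction energy less the 2-furyl member's equals the energy of an exchange on paper, in which the cyclopropyl member's reaction runs forwards and the 2-furyl member's backwards.

As the medium changes, the 2-furyl member's reaction energy shifts by +4.2 kcal/mol, the cyclopropyl member's by +5.1 kcal/mol: the difference goes from -6.4 kcal/mol to -5.5 kcal/mol, a change of 0.9 kcal/mol.

In this class, where 196 pairs of 175 reactions are counted, one reaction energy shifts by 4.6 kcal/mol and a pair's difference by 0.6 kcal/mol (median sizes); in eight pairs out of ten the difference changes by 1.1 kcal/mol at most; ranking is possible in the gas phase for 136 pairs: in the conductor-like model of acetonitrile the ranking comes out the same in 127, opposite in none, too close to call in 9; this pair is one of the pairs counted for the class.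

Given a further pair from this class, the difference in the conductor-like model of acetonitrile can be put equal to the one in the gas phase, a rule that is off by 1.1 kcal/mol or less eight times out of ten; the lower member stays the lower in 127 of 136 pairs that can be ranked; single reaction energies are shifted at least twice as much, 4.6 kcal/mol against 0.6 kcal/mol in the median; the 1.1 kcal/mol reflects how the differences scatter, not how accurate the continuum model is.

This pair: a change of 0.9 kcal/mol in the difference, within the 1.1 kcal/mol that covers eight pairs in ten; the ranking is the same both times: the cyclopropyl member lies lower in the gas phase and in the conductor-like model of acetonitrile.

How often such an estimate holds was counted on some computed cases of the class; for further cases it may hold less often.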